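A forecaster working blind had the structures of this step, the bonds that change, the level and the medium in view, and it had no number from the calculation. The step as drawn is `C[CH:7]=[CH2:6].C[CH2:1][NH:3]N>>C/[CH:1]=[N:3]/N.C[CH2:7][CH3:6]`. Partner A is `C[CH2:1][NH:3]N`, which bears C1, N3, H3 and H1, and partner B is `[CH2:6]=[CH:7]C`, which bears C6 and C7. In partner A, C1 carries a methyl group and H1, and N3 carries H3 and an amino group. In partner B, C7 carries the methyl group and C6 is the methylene end of the double bond. H1 passes from C1 to C7, and H3 passes from N3 to C6. Two bonds to hydrogen form, C7-H1 and C6-H3, and two break, H1-C1 and H3-N3. C1-N3 rises to a double bond, and C7-C6 drops to a single bond. The atoms C1, N3, H3, C6, C7 and H1 form a ring of six atoms at the transition state.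

The forecaster pictured a concerted double hydrogen transfer of the pericyclic kind. The forecaster reasoned that nothing charged and no radical would appear on the way. It reasoned that two strong sigma bonds would have to break at once. It judged that the new carbon-nitrogen pi bond would repay this only moderately. It thought the amino group on N3 should give the forming product only mild stabilization. The methyl group on C1 was thought to weaken the breaking bond slightly and to help the developing double bond. The forecaster guessed a barrier from this balance of costs and gains. It expected the reaction overall to be close to thermoneutral or mildly exothermic. The forecaster concluded that the transition state should lie near the middle of the path. It expected the hydride-like transfer of H1 to be the more advanced part of the step. The forecaster guessed lengths for H1-C1 and C7-H1 from that picture.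

Now the energy. The level is ωB97M-V/def2-TZVP//B3LYP-D3(BJ)/def2-SVP in the gas phase and the energies are given in electronic energy, unless something else is named; a barrier is counted from the separated molecules. For this step the calculation gives a barrier of 42.3 kcal/mol in electronic energy above the separated molecules at ωB97M-V/def2-TZVP//B3LYP-D3(BJ)/def2-SVP in the gas phase. The blind forecast of 38.0 kcal/mol for the barrier in electronic energy above the separated molecules at ωB97M-V/def2-TZVP//B3LYP-D3(BJ)/def2-SVP in the gas phase came out 4.3 kcal/mol too low.

The geometry comes next, beginning with the bond that H1 leaves, where the optimised structures have H1-C1 at 1.11 Å at the reactant end of the path and H1-C1 at 1.29 Å at the transition state. The forecast of 1.38 Å for H1-C1 came out 0.09 Å too long, which counts as a hit. For the bond that H1 forms to C7, the computed structures have C7-H1 at 1.10 Å at the product end of the path and C7-H1 at 1.48 Å at the transition state. The forecast of 1.45 Å for C7-H1 came out 0.03 Å too short, which counts as a hit. The transfer of H3 from N3 to C6 shows H3-N3 at 1.32 Å and C6-H3 at 1.35 Å.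

What do the electrons do across the ring? Charges are IAO charges and bond orders are Wiberg bond orders in the IAO basis, at B3LYP-D3(BJ)/def2-SVP. The heavy-atom bonds show a bond order of 1.28 for C1-N3 at the transition state and a bond order of 1.34 for C7-C6. Between the partners, partner A has given up 0.14 e of charge at the transition state, and partner B has taken up 0.14 e of charge at the transition state. Among the frontier orbitals stand the HOMO of partner A at -6.0 eV at B3LYP-D3(BJ)/def2-SVP and the LUMO of partner B at 0.4 eV at B3LYP-D3(BJ)/def2-SVP. The gap from the HOMO of partner B to the LUMO of partner A at B3LYP-D3(BJ)/def2-SVP, 8.4 eV, is larger than the gap from the HOMO of partner A to the LUMO of partner B at B3LYP-D3(BJ)/def2-SVP, 6.5 eV.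

How far has each transfer come? On the path of H1, H1-C1 stands at 40% of its change in bond order at the transition state, and C7-H1 stands at 39% of its change in bond order. On the path of H3, H3-N3 stands at 51% of its change in bond order, and C6-H3 stands at 49% of its change in bond order. The blind forecast that the transfer of H1 would be the more advanced does not hold: by bond order, the transfer of H3 is further along. At the transition state, H3-N3 and C6-H3 are about equally far along. The four forming and breaking bonds have made 45% of their change in bond order on average at the transition state. The structure has a synchronicity of 0.92 at the transition state, and along the path the bonds change in one stage. On the position of the saddle point, the blind forecast that the transition state would be central holds: the transition state is central.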